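`F[C:8]([CH:3]=[CH2:2])=[CH2:5].O=C1OC(=O)[CH:7]=[CH:4]1`

Six carbon atoms carry every change in this step, and at the saddle point they form a ring of six atoms, in the endo arrangement. Four of them, C2, C3, C8 and C5, come from the fluorinated diene `F[C:8]([CH:3]=[CH2:2])=[CH2:5]`; the other two, C4 and C7, are the ring alkene carbons of the anhydride `O=C1OC(=O)[CH:7]=[CH:4]1`.

Which bonds must change to reach `O=C1OC(=O)[C@@H:7]2[CH2:5][C:8](F)=[CH:3][CH2:2][C@H:4]12`? Two new bonds are needed. C2-C4 forms, and C5-C7 forms. Within the diene, C2-C3 drops to a single bond, C8-C5 drops to a single bond, and C3-C8 rises to a double bond. In the anhydride, C4-C7 drops to a single bond. The fluorine stays on C8 throughout, and the anhydride ring keeps its five atoms.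

Where were the structures found? The saddle point and the minima on both sides were optimised at B3LYP-D3(BJ)/def2-SVP in the gas phase. Every other level named below is a single point on those structures.

How are the energies counted? The convention is this: barriers are counted from the separated molecules; unless something else is named they are given in electronic energy, in the gas phase, at B3LYP-D3(BJ)/def2-SVP.

How high is the saddle point at the level of the geometries themselves? The calculation finds an 8.1 kcal/mol barrier in electronic energy above the separated molecules at B3LYP-D3(BJ)/def2-SVP in the gas phase. For the step as a whole it gives a reaction energy of -45.8 kcal/mol in electronic energy between the separate, relaxed molecules of the two sides at B3LYP-D3(BJ)/def2-SVP in the gas phase.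

What does the next level make of the same step? Here the computed result is an 18.0 kcal/mol barrier in electronic energy above the separated molecules at B3LYP/6-31G(d)//B3LYP-D3(BJ)/def2-SVP in the gas phase. As for the shift, going from B3LYP-D3(BJ)/def2-SVP to B3LYP/6-31G(d)//B3LYP-D3(BJ)/def2-SVP, in electronic energy in the gas phase, raises the barrier, counted from the separated molecules, by 9.9 kcal/mol. The product side comes out with a reaction energy of -36.6 kcal/mol in electronic energy between the separate, relaxed molecules of the two sides at B3LYP/6-31G(d)//B3LYP-D3(BJ)/def2-SVP in the gas phase.

And the third level? The single points yield a 10.7 kcal/mol barrier in electronic energy above the separated molecules at M06-2X/6-31G(d)//B3LYP-D3(BJ)/def2-SVP in the gas phase. Across the whole step they yield a reaction energy of -50.3 kcal/mol in electronic energy between the separate, relaxed molecules of the two sides at M06-2X/6-31G(d)//B3LYP-D3(BJ)/def2-SVP in the gas phase. Against the level of the geometries, going from B3LYP-D3(BJ)/def2-SVP to M06-2X/6-31G(d)//B3LYP-D3(BJ)/def2-SVP, in electronic energy in the gas phase, raises the barrier, counted from the separated molecules, by 2.7 kcal/mol.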